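`C[C:2](C)=[C:8](N)/[CH:6]=[C:4](/C)N`

Four atoms, C2, C8, C6 and C4, make up the ring of reacting atoms at the saddle point of this step: `C[C:2](C)=[C:8](N)/[CH:6]=[C:4](/C)N>>C[C:2]1(C)[C:8](N)=[CH:6][C:4]1(C)N`. A carbon-carbon bond forms, a carbon-carbon single bond becomes a double bond and two carbon-carbon double bonds become single bonds: this step and the other members of its class, steps that start from one molecule, taken from a public data set and computed anew, share this pattern of bonds. The class takes in which changing bonds share an atom and leaves out all else in a structure; in size the members go up to 10 non-hydrogen atoms. The reactant is an open-chain diene with an amino group on each of two of its carbons: C2 is double-bonded to C8, C8 is single-bonded to C6, and C6 is double-bonded to C4. C2, one end of this chain of four carbons, carries two methyl groups. C8 carries an amino group, C6 a single hydrogen, and C4, the other end, a methyl group and the second amino group. The step joins the two ends of the chain: the C4-C2 bond forms. C8-C2 drops to a single bond, C4-C6 drops to a single bond, and C8-C6 rises to a double bond. The product is a cyclobutene, with a new four-membered ring of carbons. C2 and C4 are now saturated ring carbons, C2 with two methyl groups and C4 with a methyl and an amino group; the ring double bond has the amino group on C8 and the hydrogen on C6. Both barriers count from the minimum at the reactant end of the path, at B3LYP-D3(BJ)/def2-SVP in the gas phase, with geometries and harmonic frequencies of that level; in this class one molecule passes through the saddle point. At absolute zero the vibrations still hold energy, the zero-point energy; its change up to the saddle point corrects the electronic barrier. For this step the calculation gives 46.8 kcal/mol in electronic energy and 44.9 kcal/mol with zero-point energy: its correction is -1.9 kcal/mol. 344 steps of the class are counted: their median correction is -1.3 kcal/mol, and four of five run from -1.8 kcal/mol to -0.8 kcal/mol; this step's correction lies under that range. Taking 1.3 kcal/mol off the electronic barrier of each of these steps gave the one with zero-point energy to within 0.5 kcal/mol in at least four cases in five: the margin to keep. For this step the median correction gives 45.5 kcal/mol, the computed barrier 44.9 kcal/mol: a gap of 0.6 kcal/mol, outside the margin.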